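How far along its path does the saddle point lie in `C[Si](C)(C)C/[N:2]=[CH:3]/[CH:8]=[CH:9]\[O:6][C:1](C)=O>>C[Si](C)(C)C[N:2]([C:1](C)=O)/[CH:3]=[CH:8]\[CH:9]=[O:6]`, and where does that stand among its like?

Let us begin with the bonds that have to be made and broken: N2-C1 forms and O6-C1 breaks. Those are the two bonds drawn as forming or breaking, and C1 is the atom they share. Now read the two structures, the left one first. The reactant is one open chain that holds an imine at one end and an enol ester at the other. N2 is double-bonded to C3, C3 is singly bonded to C8, C8 is double-bonded to C9, C9 is singly bonded to O6, and O6 is singly bonded to C1. C1 is the carbonyl carbon of an acetate group, so it bears a methyl group and a carbonyl oxygen beside O6. N2 bears a methylene group, and that methylene group carries a trimethylsilyl group. C3, C8 and C9 each bear one hydrogen. In the product, N2 has three single bonds, to C1, to C3 and to the same methylene group, which makes it an amide nitrogen with an acetyl group on it. O6 stands at the far end of the chain as the oxygen of an aldehyde, with C9 as the aldehyde carbon.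

The step drawn here, read from left to right, is a 1,5-shift of an acyl group from oxygen to nitrogen.

Now take the step atom by atom. C1 keeps its methyl group and its carbonyl oxygen, and it changes partner: O6 on the left, N2 on the right. Three carbons stand between these two atoms, namely C3, C8 and C9, and the drawn bonds along them change as well. N2-C3 drops to a single bond. C3-C8 rises to a double bond. C8-C9 drops to a single bond. C9-O6 rises to a double bond. The methylene group stays on N2 with its trimethylsilyl group, and each of the three chain carbons keeps its hydrogen. Every atom of the left structure appears in the right one, so reactant and product are isomers.

A bond's progress is the share made of its change in Wiberg bond order from end to end of the path; the energies, electronic, in the gas phase, at B3LYP-D3(BJ)/def2-SVP, count from the minimum at the reactant end of the path. The barrier comes to 7.9 kcal/mol, the reaction energy to -2.0 kcal/mol. The saddle point has N2-C1 at 1.86 Å (bond order 0.46) and O6-C1 at 1.53 Å (bond order 0.72). 38%: so far, on the mean, the two forming and breaking bonds have come at the saddle point; over 35 steps of the class, computed alike, the median is 37%, and the middle eight tenths run from 31% to 41%: this step lies inside that span. Halved at the median of their reaction energies, -6.4 kcal/mol, these steps show a median of 35% at the saddle points of the more downhill half and of 37% in the other half: in this class the bonds have come less far at the saddle points of the more downhill steps; this step is of the less downhill half. Three classes, computed alike and ordered by their median reaction energies, each with that median and, behind it, the median of how far the bonds have come at its saddle points: a transfer of two hydrogens from a dihydroarene to an alkene, drawn as one step, 33 steps: -39.0 kcal/mol, 40%; a propargyl Claisen-type [3,3]-sigmatropic rearrangement to an allene, 206 steps: -23.6 kcal/mol, 39%; this step's class, 35 steps: -6.4 kcal/mol, 37%. Eight of ten or more of the steps of this step's class keep within 6 points of its median; allow for as much on a next step of the class; less far the more downhill that next step is.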